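The aldehyde `CCC[CH:5]=[O:1]` carries a propyl chain and a hydrogen on C5, and O1 is double-bonded to that carbon. In the ketene `O=[C:6]=[CH:4]Cl`, C4 bears chlorine and a hydrogen and is double-bonded to C6, which also holds a terminal oxygen. C4-C5 forms and C6-O1 forms; C4-C6 drops to a single bond and C5-O1 drops to a single bond. The product as drawn holds a four-membered ring, with chlorine and the propyl chain on neighbouring ring carbons.

The forecaster reasoned that O1 would attack the electrophilic C6 as a nucleophile. The chlorine on C4 should make C6 a better electrophile, and the propyl chain should help only slightly. The forecaster assumed that the emerging four-membered ring and the lost cumulene pi system would push the barrier up. A ketene should be a high-energy starting point. The forecaster expected energy to be released as two pi bonds would give way to two new sigma bonds, and it expected the four-membered ring to take part of that gain back.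

How high is the barrier of this step, and what does that figure refer to? What follows is electronic energy at ωB97M-V/def2-TZVP on geometries from B3LYP-D3(BJ)/def2-SVP in the gas phase wherever nothing else is named, with each barrier counted from the separated molecules. For this step the calculation finds a barrier in electronic energy above the separated molecules at ωB97M-V/def2-TZVP//B3LYP-D3(BJ)/def2-SVP in the gas phase that comes to 17.2 kcal/mol. On the height of the saddle point, the blind forecast of 25.0 kcal/mol for the barrier in electronic energy above the separated molecules at ωB97M-V/def2-TZVP//B3LYP-D3(BJ)/def2-SVP in the gas phase came out 7.8 kcal/mol too high. Across the whole reaction, the calculation arrives at a reaction energy in electronic energy between the separate, relaxed molecules of the two sides at ωB97M-V/def2-TZVP//B3LYP-D3(BJ)/def2-SVP in the gas phase that comes to -38.2 kcal/mol. The blind forecast of -28.0 kcal/mol for the reaction energy in electronic energy between the separate, relaxed molecules of the two sides at ωB97M-V/def2-TZVP//B3LYP-D3(BJ)/def2-SVP in the gas phase came out 10.2 kcal/mol too high.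

Now the structures stay fixed and only the method that evaluates their energies changes. Every figure in the next sentence belongs to one and the same saddle point. The barrier in electronic energy above the separated molecules in the gas phase, always with the saddle point and the minima on both sides as optimised at B3LYP-D3(BJ)/def2-SVP, comes to 12.9 kcal/mol at B3LYP-D3(BJ)/def2-SVP, 15.9 kcal/mol at B3LYP/6-31G(d), 16.8 kcal/mol at ωB97X-D/def2-SVP, 18.3 kcal/mol at ωB97X-D/def2-TZVP and 17.2 kcal/mol at ωB97M-V/def2-TZVP. Counted against the level that produced the geometries, going from B3LYP-D3(BJ)/def2-SVP to B3LYP/6-31G(d)//B3LYP-D3(BJ)/def2-SVP, in electronic energy in the gas phase, raises the barrier, counted from the separated molecules, by 3.0 kcal/mol. The second shift uses that reference too: going from B3LYP-D3(BJ)/def2-SVP to ωB97X-D/def2-SVP//B3LYP-D3(BJ)/def2-SVP, in electronic energy in the gas phase, raises the barrier, counted from the separated molecules, by 3.9 kcal/mol. With the reference unchanged, going from B3LYP-D3(BJ)/def2-SVP to ωB97X-D/def2-TZVP//B3LYP-D3(BJ)/def2-SVP, in electronic energy in the gas phase, raises the barrier, counted from the separated molecules, by 5.4 kcal/mol.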